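Note to self, the step as drawn: `CO[C:5]([CH-:4][N+:7](C)=[CH2:3])=[C:9](C)[CH3:1]>>CO/[C:5](=[CH:4]/[N:7](C)[CH3:3])[C:9](C)=[CH2:1]`. On the left, C9 carries the methyl group C1 and a second, unlabelled methyl group, and is double-bonded to C5, which bears a methoxy group. C5 is joined to C4, which bears one hydrogen and the formal negative charge. Next to it, N7 bears the formal positive charge and a methyl group, and is double-bonded to the methylene carbon C3. The step drawn here, read from left to right, is a [1,6] shift of hydrogen from a methyl group, cis to the dipole on the far carbon of the vinyl group, to the methylene end of a vinyl azomethine ylide, giving an N-methyl-1-aminodiene. H1 passes from C1 to C3: H1-C3 is the new bond, and H1-C1 is gone. On the right, the molecule has no formal charges. C1-C9 rises to a double bond, C9-C5 drops to a single bond, and C5-C4 rises to a double bond, giving the diene chain C1, C9, C5, C4. N7-C3 drops to a single bond, and C3 is now a methyl group, one of two on N7. C1 is now a terminal methylene carbon. As drawn, C9 and N7 stand cis across C5-C4. The geometries come from B3LYP-D3(BJ)/def2-SVP and stay the same at both levels; reaction energies are differences between the reactant and the product, each at its lowest located minimum; electronic energies in the gas phase are used throughout. This step's reaction energy reads -17.3 kcal/mol at B3LYP-D3(BJ)/def2-SVP and -21.1 kcal/mol at ωB97M-V/def2-TZVP; the shift is -3.8 kcal/mol. Within the class, over 127 counted steps, the same change of level shifts the reaction energy by -4.5 kcal/mol in the median, by -5.7 kcal/mol to -3.3 kcal/mol in eight of ten; among those counted, this step lies inside that span. Given a further step of the class, its reaction energy at B3LYP-D3(BJ)/def2-SVP less 4.5 kcal/mol stands for the one at ωB97M-V/def2-TZVP, with a margin of 1.2 kcal/mol, as far as that span reaches from the median; the margin is on the shift between the two levels alone, not on how accurate either level is. Worked on this step, -17.3 kcal/mol less 4.5 kcal/mol makes -21.8 kcal/mol; the calculation at ωB97M-V/def2-TZVP has -21.1 kcal/mol; the two values lie 0.7 kcal/mol apart, inside the margin; without the median shift the two values lie 3.8 kcal/mol apart.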